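`COC/[C:6](C)=[S+:9]/[O-:5].c1coc([C:1]#[CH:7])n1`

What does this step do at its reacting atoms, how far along its path does its saddle point lie, and where does that place it among the steps of its class?

The bonds change in a ring of five reacting atoms at the saddle point, running C6, S9, O5, C7, C1 and back to C6, and the reaction as drawn is `COC/[C:6](C)=[S+:9]/[O-:5].c1coc([C:1]#[CH:7])n1>>COC[C@:6]1(C)[S:9][O:5][CH:7]=[C:1]1c1ncco1`. The step drawn here, read from left to right, is a 1,3-dipolar cycloaddition of a sulfine (a thiocarbonyl oxide) to an alkyne.

The sulfine `COC/[C:6](C)=[S+:9]/[O-:5]` brings three of these atoms. C6 is doubly bonded to S9, and S9 is singly bonded to O5; as drawn, S9 has a formal positive charge and O5 a formal negative charge. C6 also bears a methyl group and a methoxymethyl group, whose ether oxygen stands two bonds from C6.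

The alkyne `[CH:7]#[C:1]c1ncco1` brings the other two atoms, C1 and C7, joined by a triple bond. C7 is the terminal carbon and bears a hydrogen atom. C1 bears an oxazole ring, attached through the ring carbon that lies between the ring oxygen and the ring nitrogen. That ring carbon is the neighbour of C1, and the ring oxygen and ring nitrogen each stand two bonds from C1.

Two bonds form: C6-C1 joins the sulfine carbon to the alkyne carbon that bears the oxazole ring, and O5-C7 joins the sulfine oxygen to the terminal alkyne carbon. C6-S9 drops to a single bond. C1-C7 goes from a triple bond to a double bond. S9-O5 is drawn single on both sides, and the formal charges on S9 and O5 are gone in the product.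

The product `COC[C@:6]1(C)[S:9][O:5][CH:7]=[C:1]1c1ncco1` is a neutral five-membered ring of one sulfur, one oxygen and three carbons. In it, S9 is bonded to C6 and O5, and O5 to C7. C7 keeps its hydrogen and is doubly bonded to C1, which keeps the oxazole ring. C6 is now a stereocentre, bearing the methyl group, the methoxymethyl group, S9 and C1.

A bond's progress is the share made of its change in Wiberg bond order from end to end of the path; the energies, electronic, in the gas phase, at B3LYP-D3(BJ)/def2-SVP, count from the complex of the two partners. 18.2 kcal/mol is the barrier, -56.5 kcal/mol the reaction energy. The saddle point in numbers: C6-C1 2.47 Å (bond order 0.23) and O5-C7 1.91 Å (bond order 0.42). There the two forming bonds have come 30% of their way on the mean; in its class, 405 steps computed alike, the median is 30% and eight of ten lie between 28% and 31%: this step lies at that median. Cut in two at their median reaction energy, -57.5 kcal/mol, these steps stand so: the more downhill half has its saddle points at a median of 29%, the other half at 30%: within a point of each other: in this class the two halves do not part; this step is of the less downhill half. Its class beside two others computed alike, in the order of their median reaction energies; each gives that median and the median of how far the bonds have come at the saddle points: this step's own class, 405 steps: -57.5 kcal/mol, 30%; 90 steps of the kind a [3,3]-sigmatropic rearrangement of an allylic imidate to an amide (the Overman type): -19.1 kcal/mol, 45%; 49 steps of the kind a loss of carbon monoxide from a pyrrole-2,3-dione to an imidoylketene: +39.7 kcal/mol, 75%. Eight of ten or more of the steps of this step's class keep within 2 points of its median; allow for as much on a next step of the class. The def2-SVP basis is too small for the bonds of oxidised sulfur. On the same geometries the more reliable ωB97M-V/def2-TZVP gives this step a barrier of 25.7 kcal/mol and a reaction energy of -48.1 kcal/mol. At ωB97M-V/def2-TZVP the median reaction energy for this step's class would be about -50 kcal/mol in place of -57.5 kcal/mol. At ωB97M-V/def2-TZVP the median reaction energy for the loss of carbon monoxide from a pyrrole-2,3-dione to an imidoylketene would be about +31 kcal/mol in place of +39.7 kcal/mol.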